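The diene `[CH2:7]=[CH:8]/[CH:5]=[CH:1]/SC` carries a methylthio group on its terminal carbon C1, and its other terminus, C7, is a bare methylene end. The partner `[O:3]=[CH:2]C1CCC1` has a cyclobutyl group on the carbonyl carbon C2, which is double-bonded to O3. The step as drawn is `CS/[CH:1]=[CH:5]/[CH:8]=[CH2:7].C1CC([CH:2]=[O:3])C1>>CS[C@H:1]1[CH:5]=[CH:8][CH2:7][O:3][C@H:2]1C1CCC1`. The step drawn here, read from left to right, is a hetero-Diels-Alder reaction of a diene with a heterodienophile. C1-C2 and C7-O3 form and a ring of six atoms closes. In that ring C5-C8 rises to a double bond, and C1-C5, C7-C8 and C2-O3 drop to single bonds.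

The forecaster reasoned that a plain aliphatic aldehyde was a poor dienophile. It thought the carbonyl lacked any activation by an acid or a strong withdrawing substituent. It judged the joining of C1 to C2 and of C7 to O3 to be the less favourable electronic match. The diene was also expected to pay a conformational price on the way to the ring. For the overall energy, the forecaster reasoned that two pi bonds would be traded for two new single bonds. It expected the loss of diene conjugation to count against that gain, and it judged that a carbonyl partner should release less energy than an all-carbon one.

How high, then, is the saddle point? What follows is electronic energy at ωB97M-V/def2-TZVP on geometries from B3LYP-D3(BJ)/def2-SVP in the gas phase, with each barrier counted from the separated molecules, wherever nothing else is named. The calculation places there a 26.1 kcal/mol barrier at ωB97M-V/def2-TZVP//B3LYP-D3(BJ)/def2-SVP in the gas phase, in electronic energy, above the separated molecules. The blind forecast of 28.0 kcal/mol for the barrier in electronic energy above the separated molecules at ωB97M-V/def2-TZVP//B3LYP-D3(BJ)/def2-SVP in the gas phase came out 1.9 kcal/mol too high, which counts as a hit.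

The first correction to that profile leads to a 28.5 kcal/mol barrier at ωB97M-V/def2-TZVP//B3LYP-D3(BJ)/def2-SVP in the gas phase, in electronic energy with zero-point energy, above the separated molecules. Next in the series stands a 27.3 kcal/mol barrier at ωB97M-V/def2-TZVP//B3LYP-D3(BJ)/def2-SVP in the gas phase, in enthalpy, above the separated molecules. Passing on to the thermal terms, the saddle point comes to a 42.7 kcal/mol barrier at ωB97M-V/def2-TZVP//B3LYP-D3(BJ)/def2-SVP in the gas phase, in free energy (harmonic, 1 atm), above the separated molecules. The treatment of low modes after Grimme gives each vibration an entropy between that of a harmonic oscillator and that of a free rotor, the softer the vibration the closer to the rotor, while zero-point energy and enthalpy stay harmonic. With that treatment the figure is a 43.1 kcal/mol barrier at ωB97M-V/def2-TZVP//B3LYP-D3(BJ)/def2-SVP in the gas phase, in free energy (low modes after Grimme, 1 atm), above the separated molecules. The change of standard state gives a 40.8 kcal/mol barrier at ωB97M-V/def2-TZVP//B3LYP-D3(BJ)/def2-SVP in the gas phase, in free energy (harmonic, 1 M), above the separated molecules, and with the low modes so treated, a 41.2 kcal/mol barrier at ωB97M-V/def2-TZVP//B3LYP-D3(BJ)/def2-SVP in the gas phase, in free energy (low modes after Grimme, 1 M), above the separated molecules.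

The same geometries also serve for a comparison of methods: the barrier in electronic energy above the separated molecules in the gas phase, always with the saddle point and the minima on both sides as optimised at B3LYP-D3(BJ)/def2-SVP, comes to 20.3 kcal/mol at B3LYP-D3(BJ)/def2-SVP, 21.9 kcal/mol at M06-2X/6-31G(d), 18.5 kcal/mol at PBE0-D3(BJ)/def2-SVP, 26.2 kcal/mol at ωB97X-D/6-311+G(d,p) and 26.1 kcal/mol at ωB97M-V/def2-TZVP. Taking the shifts in turn, with B3LYP-D3(BJ)/def2-SVP as the reference, M06-2X/6-31G(d)//B3LYP-D3(BJ)/def2-SVP gives a barrier, counted from the separated molecules, that is 1.6 kcal/mol higher, in electronic energy in the gas phase. Next, with B3LYP-D3(BJ)/def2-SVP as the reference, PBE0-D3(BJ)/def2-SVP//B3LYP-D3(BJ)/def2-SVP gives a barrier, counted from the separated molecules, that is 1.8 kcal/mol lower, in electronic energy in the gas phase. Finally, with B3LYP-D3(BJ)/def2-SVP as the reference, ωB97X-D/6-311+G(d,p)//B3LYP-D3(BJ)/def2-SVP gives a barrier, counted from the separated molecules, that is 5.9 kcal/mol higher, in electronic energy in the gas phase.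

The step closes with a reaction energy of -16.5 kcal/mol at ωB97M-V/def2-TZVP//B3LYP-D3(BJ)/def2-SVP in the gas phase, in electronic energy, between the minima at the two ends of the path. The geometry's own method returns a reaction energy of -13.4 kcal/mol at B3LYP-D3(BJ)/def2-SVP in the gas phase, in electronic energy, between the minima at the two ends of the path. The calculation also yields a reaction energy of -27.4 kcal/mol at ωB97M-V/def2-TZVP//B3LYP-D3(BJ)/def2-SVP in the gas phase, in electronic energy, between the separate, relaxed molecules of the two sides. The blind forecast of -15.0 kcal/mol for the reaction energy in electronic energy between the separate, relaxed molecules of the two sides at ωB97M-V/def2-TZVP//B3LYP-D3(BJ)/def2-SVP in the gas phase came out 12.4 kcal/mol too high.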